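`Br[c:6]1o[cH:3][cH:5][cH:4]1.c1cc(C[CH:9]=[O:8])co1`

Six reacting atoms, C3, C5, C4, C6, O8 and C9, make up the ring at the saddle point of this step, and the reaction as drawn is `Br[c:6]1o[cH:3][cH:5][cH:4]1.c1cc(C[CH:9]=[O:8])co1>>Br[C@:6]12O[C@H:3]([CH:5]=[CH:4]1)[C@H:9](Cc1ccoc1)[O:8]2`.

As drawn, from left to right, this step is a hetero-Diels-Alder reaction of a diene with a heterodienophile.

Which bonds must change? In `Br[c:6]1[cH:4][cH:5][cH:3]o1` the bromine stands on C6, and the ring oxygen joins C6 to C3. In `[O:8]=[CH:9]Cc1ccoc1` the carbonyl group is C9-O8, and C9 carries the methylene link to the second five-membered ring, which is drawn alike on both sides. Two bonds form: C3-C9 and C6-O8. C9-O8 drops to a single bond, C3-C5 and C4-C6 drop to single bonds, and C5-C4 rises to a double bond. The ring oxygen of the first molecule stays on C3 and C6 and becomes a bridge in the bicyclic product. The transition state located for this step is endo.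

Where was this saddle point found? The saddle point and the minima on both sides were optimised at B3LYP-D3(BJ)/def2-SVP, and every other level here is a single point on those geometries.

How high is the barrier at the geometry's own level? Here the level is B3LYP-D3(BJ)/def2-SVP in the gas phase, energies are told in electronic energy and a barrier is measured from the separated molecules, save where something else is named. The calculation assigns the step a barrier of 21.7 kcal/mol above the separated molecules, in electronic energy at B3LYP-D3(BJ)/def2-SVP in the gas phase.

What does another basis set with this functional give for the same saddle point? That single point yields a barrier of 25.1 kcal/mol above the separated molecules, in electronic energy at B3LYP-D3(BJ)/def2-TZVP//B3LYP-D3(BJ)/def2-SVP in the gas phase.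

And a different functional with a different basis set? Here the step has a barrier of 21.1 kcal/mol above the separated molecules, in electronic energy at M06-2X/6-31G(d)//B3LYP-D3(BJ)/def2-SVP in the gas phase.

How do the two ends of the step lie against each other? The geometry's own level assigns a 3.6 kcal/mol reaction energy between the separate, relaxed molecules of the two sides, in electronic energy at B3LYP-D3(BJ)/def2-SVP in the gas phase. The second level yields a 7.8 kcal/mol reaction energy between the separate, relaxed molecules of the two sides, in electronic energy at B3LYP-D3(BJ)/def2-TZVP//B3LYP-D3(BJ)/def2-SVP in the gas phase. The third level yields a -4.4 kcal/mol reaction energy between the separate, relaxed molecules of the two sides, in electronic energy at M06-2X/6-31G(d)//B3LYP-D3(BJ)/def2-SVP in the gas phase.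

How far does each barrier stand from the one at the geometry's own level? For the basis set, going from B3LYP-D3(BJ)/def2-SVP to B3LYP-D3(BJ)/def2-TZVP//B3LYP-D3(BJ)/def2-SVP, in electronic energy in the gas phase, raises the barrier, counted from the separated molecules, by 3.4 kcal/mol. For the third level, going from B3LYP-D3(BJ)/def2-SVP to M06-2X/6-31G(d)//B3LYP-D3(BJ)/def2-SVP, in electronic energy in the gas phase, moves the barrier, counted from the separated molecules, by 0.6 kcal/mol: the two values count as about the same. Outside that comparison, ωB97M-V/def2-TZVP, which benchmarks usually find more accurate, gives this step a reaction energy of -1.2 kcal/mol on the same geometries.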